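Question: for the step `C[NH:6][NH:5][NH:4][CH:7]=O>>C[NH:6][CH:7]=O.[H]/[N:4]=[N:5]/[H]`, how far does the computed barrier differ from one level of theory to the next when the geometries are kept?

The bonds change in a ring of four atoms at the saddle point: N4, N5, N6 and C7. In the reactant `C[NH:6][NH:5][NH:4][CH:7]=O` these four atoms lie in a chain. N6 carries the methyl group and is bonded to N5, N5 is bonded to N4, and N4 carries the formyl carbon C7. The products are `C[NH:6][CH:7]=O` and `[H]/[N:4]=[N:5]/[H]`. Reading one side against the other gives the list of changes. N6-C7 forms, and the formyl group ends up on the methyl-bearing nitrogen. N4-C7 breaks. N5-N6 breaks. That leaves N4 and N5 cut off from both neighbours, each still with its own hydrogen, and N4-N5 rises to a double bond in the two-nitrogen fragment that departs. One bond forms and two break, all inside the same small ring, and no hydrogen changes its place.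

What has to be settled is an energy: how high is the saddle point above the reactant, and how does that height depend on the level chosen for the energy? The convention comes before any number: barriers are counted from the minimum at the reactant end of the path; unless something else is named they are given in electronic energy, in the gas phase, at B3LYP-D3(BJ)/def2-SVP. The saddle point and the minima on both sides of it were optimised at that level, and each of the other levels is a single point on those structures.

The shifts are taken first, starting with the level that shares the basis set of the optimisation. For it, going from B3LYP-D3(BJ)/def2-SVP to B3LYP/def2-SVP//B3LYP-D3(BJ)/def2-SVP, in electronic energy in the gas phase, moves the barrier, counted from the minimum at the reactant end of the path, by 0.5 kcal/mol, which counts as about the same. The next level on the list changes both the method and the basis set, and here going from B3LYP-D3(BJ)/def2-SVP to M06-2X/def2-TZVP//B3LYP-D3(BJ)/def2-SVP, in electronic energy in the gas phase, raises the barrier, counted from the minimum at the reactant end of the path, by 5.8 kcal/mol. For the remaining level, going from B3LYP-D3(BJ)/def2-SVP to ωB97M-V/def2-TZVP//B3LYP-D3(BJ)/def2-SVP, in electronic energy in the gas phase, raises the barrier, counted from the minimum at the reactant end of the path, by 3.4 kcal/mol.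

Now the barriers themselves, in the same order: with the saddle point and the minima on both sides kept as optimised at B3LYP-D3(BJ)/def2-SVP, the barrier in electronic energy above the minimum at the reactant end of the path in the gas phase comes to 59.9 kcal/mol at B3LYP-D3(BJ)/def2-SVP, 60.4 kcal/mol at B3LYP/def2-SVP, 65.7 kcal/mol at M06-2X/def2-TZVP and 63.3 kcal/mol at ωB97M-V/def2-TZVP.

What does the step give back once the ring has opened into the two products? At the level of the geometries the calculation finds a -4.3 kcal/mol reaction energy in electronic energy between the minima at the two ends of the path at B3LYP-D3(BJ)/def2-SVP in the gas phase. The single point with the same basis set yields a -5.4 kcal/mol reaction energy in electronic energy between the minima at the two ends of the path at B3LYP/def2-SVP//B3LYP-D3(BJ)/def2-SVP in the gas phase. Next in the list stands a -3.7 kcal/mol reaction energy in electronic energy between the minima at the two ends of the path at M06-2X/def2-TZVP//B3LYP-D3(BJ)/def2-SVP in the gas phase. The series closes with a -5.3 kcal/mol reaction energy in electronic energy between the minima at the two ends of the path at ωB97M-V/def2-TZVP//B3LYP-D3(BJ)/def2-SVP in the gas phase.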